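`[RhH2+:6]<-1<-2(<-[CH2:2]=[CH:1]1CC[C@@]1(C)SC(=NN1C(=O)CC)NC(CC)=[O:5])(<-[OH:4]C)<-[P:3](C)(C)CCC[P:7]2(C)C>>[RhH+:6]<-1(<-[OH:4]C)([C@H:1](CC[C@]2(C)N(C(=O)CC)N=C(S2)NC(=[O:5])CC)[CH3:2])<-[P:3](C)(C)CCC[P:7]1(C)C`

The walk begins at the propanamide group, whose carbonyl oxygen is O5 and whose nitrogen sits on a five-membered ring of sulfur, two adjacent nitrogens and two carbons. The ring nitrogen bonded to the saturated ring carbon carries a propanoyl group, and that saturated carbon bears a methyl group and a two-carbon chain. The chain ends at C1, and C1-C2 is the alkene, held side-on by Rh6. The metal also carries H6 and a second hydride. The ligands of Rh6 at the start include bis(dimethylphosphino)propane and methanol. The step is a hydride shift from a cationic rhodium dihydride to the end carbon of a bound alkene. The system carries a single positive charge overall, with no counterion. At the start the alkene is already lined up with the bond from Rh6 to H6. Behind both energies and geometries stands OrbMol v2 (a neural network potential). Forms with the ligands rearranged were not computed.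

The forecast was made with the drawing, the type of step and a note on the start in hand, and with no number. It took the cationic rhodium centre to be electron-poor enough to pull the alkene in tightly, and it judged that H6 had only a short way to slide onto the terminal carbon C2 while C1 stayed on the metal as a secondary alkyl. It reasoned that the hydrogen's spherical orbital kept its bonding overlap through the shift and that the four-centre arrangement was compact, with the methyl-bearing chelate supporting the metal without much crowding. It counted on the weakly held methanol to relax as the site opened, and on a vacancy or agostic contact at the new alkyl to help the product side. Against this it set two costs: the chain with the heterocycle moving toward the phosphine methyl groups, and the partial loss of any contacts from O5 or H4 in a well-relaxed start. Judging neither cost large, it settled on a modest barrier and a fairly early to intermediate saddle point, with the hydrogen still tied to the metal and the new carbon-hydrogen bond still long.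

OrbMol v2 imitates ωB97M-V/def2-TZVPD; a small network trained at that level on similar steps corrected its electronic energies. Zero-point energy is missing from the electronic energies, and a hydrogen moves in this step. The scale is gas-phase electronic energy, from the first minimum. The calculation puts the step over a 4.4 kcal/mol barrier. The barrier rests on a single starting conformer. The guess for the barrier, 7.0 kcal/mol, ended up 2.6 kcal/mol too high. End minus start comes to -0.2 kcal/mol, and the two count as level.

C2-H6 forms while Rh6-H6 and Rh6-C2 turn into an agostic contact. Rh6-H6 passes from 1.58 Å in the starting form to 1.63 Å at the top of the barrier and to 1.86 Å in the final form. On Rh6-H6 at the saddle point the forecaster offered 1.68 Å, which is 0.05 Å too long. At the top of the barrier Rh6-C2 stands at 2.25 Å; it is 2.27 Å in the starting form and 2.33 Å in the final form. C1-C2 is 1.42 Å at the top of the barrier, against 1.37 Å in the starting form and 1.49 Å in the final form. In the final form C2-H6 is 1.19 Å. No length is given for C2-H6 at the saddle point, where the method is less certain. It is not drawn, but at the end H6 and C2 are still held by Rh6, an agostic contact. Rh6-C1 is 2.15 Å at the top of the barrier and 2.06 Å in the final form. Rh6-P7 is 2.36 Å in the starting form, 2.31 Å at the top of the barrier and 2.22 Å in the final form. Rh6-P3 passes from 2.26 Å through 2.30 Å at the top of the barrier to 2.36 Å. The contact H4···O5 stays at 1.8 Å throughout.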